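In `Fc1ccc([C:8]#[N+:9][CH2-:3])cc1`, C8 bears the 4-fluorophenyl group and is linked through N9 to the methylene end C3. In the ring of `O=C1OC[CH:4]=[CH:2]1`, C2 stands next to the carbonyl carbon, and C4 stands next to the ring methylene, which carries the ring oxygen. The reaction as drawn is `Fc1ccc([C:8]#[N+:9][CH2-:3])cc1.O=C1OC[CH:4]=[CH:2]1>>O=C1OC[C@H:4]2[C:8](c3ccc(F)cc3)=[N:9][CH2:3][C@@H:2]12`: C8-C4 and C3-C2 form, C8-N9 drops from a triple to a double bond, and C4-C2 drops to a single bond. The product `O=C1OC[C@H]2C(c3ccc(F)cc3)=NC[C@@H]12` holds a new ring that contains the nitrogen. The second member, `[CH:8]#[N+:9][CH2-:3].O=C1OC[CH:4]=[CH:2]1>>O=C1OC[C@H:4]2[CH:8]=[N:9][CH2:3][C@@H:2]12`, has a hydrogen in place of the aryl ring and the same ring partner. The one change therefore sits directly on C8, an atom that gains a bond.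

From these structures the forecaster reasoned that the aryl ring would spread the charge of the ylide over the arene and lower the ground state of the dipole. The forecaster expected bending toward the new bonds to cost more energy with the ring in place, since bending would disrupt the conjugation. It also judged that the aryl group would press against the ring methylene beside C4. The forecaster concluded that the hydrogen member would have the lower barrier, and it guessed a definite gap between the two.

The setting, unless another is named: electronic energy, ωB97M-V/def2-TZVP//B3LYP-D3(BJ)/def2-SVP, the gas phase, with a barrier measured from the separated molecules. The blind forecast that the hydrogen member would have the lower barrier does not hold: the barrier in electronic energy above the separated molecules at ωB97M-V/def2-TZVP//B3LYP-D3(BJ)/def2-SVP in the gas phase for the hydrogen member, 2.7 kcal/mol, is higher than that for the 4-fluorophenyl member, 1.2 kcal/mol. In the calculation, the barrier in electronic energy above the separated molecules at ωB97M-V/def2-TZVP//B3LYP-D3(BJ)/def2-SVP in the gas phase of the 4-fluorophenyl member lies 1.5 kcal/mol below that of the hydrogen member. The blind forecast of 3.0 kcal/mol for the gap by which the hydrogen member would lie below the other, both barriers taken in electronic energy above the separated molecules at ωB97M-V/def2-TZVP//B3LYP-D3(BJ)/def2-SVP in the gas phase, came out 4.5 kcal/mol too large.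

The transition states come next. The bond orders are of Wiberg's kind, in the IAO basis and the charges are IAO charges, at B3LYP-D3(BJ)/def2-SVP. The bond that C8 gains is C8-C4, and the group stands directly on that atom. The two members are about the same in the C8-C4 distance, the charge on C3, the charge on C4 and the charge on C2, all at the transition state. Turning to C8 itself, the charge on C8 at the transition state of the 4-fluorophenyl member, 0.03 e, is more positive than that at the transition state of the hydrogen member, -0.11 e. The other new bond is C3-C2, at the methylene end of the chain through N9. C3-C2 at the transition state of the 4-fluorophenyl member, 2.60 Å, is longer than that bond at the transition state of the hydrogen member, 2.55 Å. Each structure also sets its two new bonds apart: C3-C2 at the transition state of the 4-fluorophenyl member, 2.60 Å, is longer than C8-C4, 2.33 Å, and C3-C2 at the transition state of the hydrogen member, 2.55 Å, is longer than C8-C4, 2.31 Å. As for the position on the path, the transition state is early in both members. At the end of the step, the reaction energy in electronic energy between the separate, relaxed molecules of the two sides at ωB97M-V/def2-TZVP//B3LYP-D3(BJ)/def2-SVP in the gas phase for the hydrogen member, -74.0 kcal/mol, is higher than that for the 4-fluorophenyl member, -75.7 kcal/mol. The calculation adds that the barrier in electronic energy above the separated molecules at B3LYP-D3(BJ)/def2-SVP in the gas phase for the 4-fluorophenyl member, -2.3 kcal/mol, is lower than that for the hydrogen member, -0.1 kcal/mol.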